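Two new bonds have to be made between `Clc1cccc([N:9]=[N+:5]=[N-:3])c1` and `O=C1OC[CH:8]=[CH:1]1`, each running from an end of the nitrogen chain N9, N5, N3 to an end of the double bond C8-C1. Nothing on the drawing breaks outright: C8-C1 drops to a single bond, and N9-N5 drops to a single bond.

Let us mark the atoms on the board. N9 carries the chlorophenyl ring, and N3 is the bare terminal nitrogen. C1 is joined to the carbonyl carbon of the lactone ring, and C8 to the methylene of that ring.

We have two ways to pair the ends. On path 2 we join N9 to C8 and N3 to C1: `Clc1cccc([N:9]=[N+:5]=[N-:3])c1.O=C1OC[CH:8]=[CH:1]1>>O=C1OC[C@H:8]2[N:9](c3cccc(Cl)c3)[N:5]=[N:3][C@@H:1]12`. On path 1 we join N9 to C1 and N3 to C8: `Clc1cccc([N:9]=[N+:5]=[N-:3])c1.O=C1OC[CH:8]=[CH:1]1>>O=C1OC[C@@H:8]2[N:3]=[N:5][N:9](c3cccc(Cl)c3)[C@H:1]12`. Both drawings close a new ring of five atoms onto the lactone, with N5 between N9 and N3. The two products differ in which carbon carries the nitrogen with the aryl ring.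

What is open? How far has each new bond come at each transition state? Do the two new bonds of a path keep pace? How high is each barrier, and what differs between the two saddle points?

We fix our terms for the bonds: by bond order is meant the Wiberg bond order in the IAO basis, by charge the IAO charge, at B3LYP-D3(BJ)/def2-SVP. Take path 2. Here N9-C8 has covered 39% of the way to its product bond order at the transition state of path 2, and N3-C1 has covered 37% of the way to its product bond order. Do these two keep pace? At the transition state of path 2, N9-C8 and N3-C1 are about equally far along. Now path 1, with the other pairing. N9-C1 has covered 35% of the way to its product bond order at the transition state of path 1, and N3-C8 has covered 42% of the way to its product bond order. Where do the two saddle points stand along their paths? The transition state is early in both paths.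

We come to energies now, and one convention serves for all of them: unless the sentence names something else, read every energy as electronic energy at ωB97M-V/def2-TZVP on geometries from B3LYP-D3(BJ)/def2-SVP in the gas phase and every barrier as measured from the separated molecules. Both paths start from the same two molecules. How high are the two barriers? The barrier in electronic energy above the separated molecules at ωB97M-V/def2-TZVP//B3LYP-D3(BJ)/def2-SVP in the gas phase on path 2, 19.3 kcal/mol, and that on path 1, 19.5 kcal/mol, are about the same. And the gap between them? The barrier in electronic energy above the separated molecules at ωB97M-V/def2-TZVP//B3LYP-D3(BJ)/def2-SVP in the gas phase of path 1 and that of path 2 lie 0.2 kcal/mol apart, which counts as about the same. For the fork as we drew it, path 2 and path 1 lie too close to name a winner.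

What differs at the two saddle points, then? We go round the reacting ring atom by atom and read the charges. At N9, the charge on N9 at the transition state of path 1, -0.14 e, is more positive than that at the transition state of path 2, -0.17 e. At the other end of the chain, the charge on N3 at the transition state of path 1, -0.16 e, is more negative than that at the transition state of path 2, -0.11 e. The carbons carry charges too: path 2 has -0.10 e on C8 at the transition state of path 2 and -0.22 e on C1. Path 1 has -0.15 e on C8 at the transition state of path 1 and -0.17 e on C1.

What of the two products? The reaction energy in electronic energy between the separate, relaxed molecules of the two sides at ωB97M-V/def2-TZVP//B3LYP-D3(BJ)/def2-SVP in the gas phase on path 2, -24.7 kcal/mol, and that on path 1, -25.6 kcal/mol, are about the same. The geometries carry barriers of their own, and we write those beside the others on the board: the barrier in electronic energy above the separated molecules at B3LYP-D3(BJ)/def2-SVP in the gas phase on path 2, 13.8 kcal/mol, is higher than that on path 1, 12.3 kcal/mol.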